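Two groups frame this case, and both can be read off the drawing before any energy is named. In `[CH:3]#[N+:4][S-:2].CS[CH:5]=[CH2:1]>>CS[C@H:5]1[CH:3]=[N:4][S:2][CH2:1]1`, C3 carries a hydrogen and C5 carries the methylthio group, while C1 is a bare methylene end and S2 is the terminal atom of the chain C3, N4, S2. The bonds that must form are C3-C5 and S2-C1. C5-C1 drops to a single bond, and C3-N4, drawn triple in the reactant, is drawn double in the product `CS[C@H]1C=NSC1`. That product is a five-membered ring.

The second member differs in one place: `COC[C:3]#[N+:4][S-:2]` bears a methoxymethyl group on C3, and its oxygen stands one carbon away from that atom. C3 is itself one end of a new bond. In the product `COC[C:3]1=[N:4][S:2][CH2:1][C@@H:5]1SC`, the methoxymethyl group and the methylthio group stand on neighbouring ring atoms, C3 and C5.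

The forecaster reasoned that a methoxymethyl group would shift the frontier orbitals only slightly. It expected the forming C3-C5 bond to bring that group into close contact with the methylthio group on C5. The forecaster thought the group would have to twist away from the methylthio group at some energy cost. The forecaster concluded that the hydrogen member would have the lower barrier, and it guessed a size for the gap between the two.

Unless something else is named, an energy here is an electronic energy at ωB97M-V/def2-TZVP on geometries from B3LYP-D3(BJ)/def2-SVP in the gas phase, and a barrier is counted from the separated molecules. As to the order of the two barriers, the blind forecast that the hydrogen member would have the lower barrier does not hold: the barrier in electronic energy above the separated molecules at ωB97M-V/def2-TZVP//B3LYP-D3(BJ)/def2-SVP in the gas phase for the methoxymethyl member, 9.4 kcal/mol, is lower than that for the hydrogen member, 10.7 kcal/mol. In the calculation, the barrier in electronic energy above the separated molecules at ωB97M-V/def2-TZVP//B3LYP-D3(BJ)/def2-SVP in the gas phase of the methoxymethyl member lies 1.3 kcal/mol below that of the hydrogen member. The blind forecast of 1.5 kcal/mol for the gap by which the hydrogen member would lie below the other, both barriers taken in electronic energy above the separated molecules at ωB97M-V/def2-TZVP//B3LYP-D3(BJ)/def2-SVP in the gas phase, came out 2.8 kcal/mol too large.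

The two transition states come next. The bond orders are of Wiberg's kind, in the IAO basis and the charges are IAO charges, at B3LYP-D3(BJ)/def2-SVP. The bond to ask about now is C3-C5, which ends at the carbon bearing the change, and its companion is S2-C1, the other new bond. At the transition state of the hydrogen member, C3-C5 and S2-C1 are about equally far along, and at the transition state of the methoxymethyl member, C3-C5 and S2-C1 are about equally far along. Along the path as a whole, the transition state is early in both members.

Charge at C3, the atom where the two members differ, is the next question. The charge on C3 at the transition state of the methoxymethyl member, 0.09 e, is more positive than that at the transition state of the hydrogen member, -0.04 e. Across the remaining measures, the two members are about the same in the mean share of their change in bond order that the two forming bonds have made, the charge on S2, the charge on C5, the charge on C1 and the synchronicity, all at the transition state. Where the step ends, the reaction energy in electronic energy between the separate, relaxed molecules of the two sides at ωB97M-V/def2-TZVP//B3LYP-D3(BJ)/def2-SVP in the gas phase for the hydrogen member, -52.3 kcal/mol, and that for the methoxymethyl member, -52.8 kcal/mol, are about the same. A second pair of barriers closes the account: the barrier in electronic energy above the separated molecules at B3LYP-D3(BJ)/def2-SVP in the gas phase for the methoxymethyl member, 4.3 kcal/mol, is lower than that for the hydrogen member, 5.9 kcal/mol.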